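Bonds to sort out in `C[CH:3]=[C:9]=O.FC(F)C[CH:1]=[O:5]>>C[C@@H:3]1[C:9](=O)[O:5][C@@H:1]1CC(F)F`: C3-C1 and C9-O5 have to be made, C3-C9 and C1-O5 have to go from double to single. Nothing breaks outright as drawn: every atom that starts joined to a neighbour stays joined to it.

Take the ketene, `C[CH:3]=[C:9]=O`. C3 carries a methyl group and a hydrogen and is double-bonded to C9. C9 is the middle carbon of the two cumulated double bonds, with C3 on one side and an unlabelled terminal oxygen on the other. That oxygen keeps its double bond to C9 from start to end and becomes the carbonyl oxygen of the ester group.

Now the aldehyde, `[O:5]=[CH:1]CC(F)F`. C1 is the carbonyl carbon, with one hydrogen and a chain made of a methylene and then a carbon bearing two fluorines. O5 is its carbonyl oxygen.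

Pair the ends: C3 joins C1, carbon to carbon, and C9 joins O5, carbon to oxygen. The product, `C[C@@H:3]1[C:9](=O)[O:5][C@@H:1]1CC(F)F`, is a cyclic ester with a four-membered ring. Walking round it from C3 gives C9, O5, C1 and back to C3. C9 ends as the ester carbonyl carbon and O5 as the ring oxygen. C3 and C1 each end with four different neighbours, and the product is drawn with both as stereocentres. No hydrogen moves anywhere in this step.

How high is the barrier to making these bonds?

No structure was relaxed in a solvent: each number there rests on single points at the gas-phase geometries and is set against the gas phase; energies are electronic, at B3LYP-D3(BJ)/def2-SVP, the barrier counted from the complex of the two partners; 0.5 kcal/mol or less counts as about the same. In the calculation this step has a barrier of 24.7 kcal/mol in the gas phase. The methyl group stays on C3 throughout. Acetonitrile lowers the barrier by 0.5 kcal/mol in the conductor-like model and lowers it by 0.6 kcal/mol in SMD: the first counts as about the same as in the gas phase. The two fluorines stay on their carbon, two bonds from C1. Toluene lowers the barrier by 0.2 kcal/mol in the conductor-like model and lowers it by 0.2 kcal/mol in SMD: both count as about the same as in the gas phase. Between the two solvents in the conductor-like model the barrier differs by 0.3 kcal/mol, which counts as about the same. By charge is meant the IAO charge. The labelled atoms are C3 and C9 of the ketene and C1 and O5 of the aldehyde, as drawn: C3-C1 and C9-O5 form, C3-C9 drops to a single bond and C1-O5 drops to a single bond. Signs aside, the labelled atoms bear about as much charge at the transition state as at the reactant end of the path. Take 100 steps computed alike whose labelled atoms bear about as much charge, signs aside, at the transition state: acetonitrile in the conductor-like model lowers the barrier in 54 of them, leaves it about the same in 33 and raises it in 13; this step is among the 33 with about the same barrier; in SMD acetonitrile lowers this step's barrier.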